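The forecaster could see the drawn structures, the bonds that change, the level of theory and the medium, and it could see no number from the calculation. The drawing it worked from is this: `CC/[CH:1]=[N+:9](/C)[CH2-:3].CC(C)[C:6]#[CH:7]>>CC[C@H:1]1[N:9](C)[CH2:3][CH:7]=[C:6]1C(C)C`. The step drawn here, read from left to right, is a 1,3-dipolar cycloaddition of an azomethine ylide to an alkyne. Partner A is `[CH2-:3]/[N+:9](C)=[CH:1]\CC`, which bears C1, C3 and N9, and partner B is `[CH:7]#[C:6]C(C)C`, which bears C6 and C7.

Reading the drawing as any synthetic chemist would, C1 carries an ethyl group, N9 carries a methyl group and C3 is a bare methylene end. On the alkyne, C6 carries an isopropyl group and C7 carries one hydrogen. Two new bonds form, C1-C6 and C3-C7, the C1-N9 double bond drops to a single bond, and the product is a five-membered ring that holds N9 and keeps a double bond between C6 and C7. What nobody can read off the drawing is how high the barrier would be, how long the two new bonds would be at the transition state, or where on the path that transition state would sit.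

The forecaster reasoned that the bare terminal carbon C7 would pair with the unsubstituted carbon C3 and that this bond should run ahead. The forecaster thought that C1-C6 should stay clearly longer, since it would join the ethyl-bearing C1 to the isopropyl-bearing C6. The forecaster reasoned that an unstabilized ylide and a strongly exothermic change should bring the transition state early on the path. Both distances should stay far from their final values at that point. The forecaster judged that a reactive dipole should help the climb. Against that, an alkyne with no activation should push the barrier up somewhat, and the ethyl and isopropyl groups should do the same.

Turning to the calculation, what follows is electronic energy at ωB97X-D/def2-TZVP on geometries from B3LYP-D3(BJ)/def2-SVP in the gas phase, with each barrier counted from the separated molecules, wherever nothing else is named. The overall change comes out as a -85.7 kcal/mol reaction energy between the separate, relaxed molecules of the two sides, in electronic energy at ωB97X-D/def2-TZVP//B3LYP-D3(BJ)/def2-SVP in the gas phase. Between the two sides stands a barrier of 3.8 kcal/mol above the separated molecules, in electronic energy at ωB97X-D/def2-TZVP//B3LYP-D3(BJ)/def2-SVP in the gas phase. The blind forecast of 13.0 kcal/mol for the barrier in electronic energy above the separated molecules at ωB97X-D/def2-TZVP//B3LYP-D3(BJ)/def2-SVP in the gas phase came out 9.2 kcal/mol too high.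

Next come the two new bonds, and how close the carbons sit at the top of the hill. The optimised structure has a C1-C6 distance of 2.51 Å at the transition state. The forecast of 2.45 Å for C1-C6 came out 0.06 Å too short, which counts as a hit. At the other end of the forming ring sits a C3-C7 distance of 2.50 Å. The forecast of 2.20 Å for C3-C7 came out 0.30 Å too short. For a yardstick, the finished ring has a C1-C6 distance of 1.52 Å at the product end of the path and a C3-C7 distance of 1.50 Å.

Distances tell only part of the story, and the electrons come next. For what follows, by bond order is meant the Wiberg bond order in the IAO basis, by charge the IAO charge, at B3LYP-D3(BJ)/def2-SVP. Carbon C3 goes from -0.41 e on C3 at the reactant end of the path to -0.32 e on C3 at the transition state. Across the gap, C7 goes from -0.25 e on C7 at the reactant end of the path to -0.28 e on C7 at the transition state. Between the two molecules, partner A has given up 0.13 e of charge at the transition state, and partner B has taken up 0.13 e of charge at the transition state. On the orbital side, the gap from the HOMO of partner A to the LUMO of partner B at B3LYP-D3(BJ)/def2-SVP, 5.1 eV, is smaller than the gap from the HOMO of partner B to the LUMO of partner A at B3LYP-D3(BJ)/def2-SVP, 7.3 eV.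

Then the bonds themselves. The new bonds show a C1-C6 bond order of 0.20 at the transition state and a C3-C7 bond order of 0.22. Within partner A stand a C1-N9 bond order of 1.33 and a C3-N9 bond order of 1.33, and within partner B stands a C6-C7 bond order of 2.64.

How far has each new bond come? C1-C6 stands at 19% of its change in bond order, and C3-C7 stands at 20% of its change in bond order. At the transition state, C3-C7 and C1-C6 are about equally far along, and along the path C3-C7 and C1-C6 change together. The path runs in one stage. The two forming bonds have made 19% of their change in bond order on average at the transition state. The blind forecast that the transition state would be early holds: the transition state is early.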